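`COCC[S:5]C.C[C:1](=[O:3])[O:4][OH:6]`

Sulfur S5 in `COCC[S:5]C` carries a methyl group on one side and a two-carbon chain on the other, and that chain ends in a methoxy group, two carbons away from S5. The partner `C[C:1](=[O:3])[O:4][OH:6]` is peracetic acid: C1 carries a methyl group, a double bond to O3 and a single bond to O4, and O4 is joined to O6, which carries H6. The step as drawn is `COCC[S:5]C.C[C:1](=[O:3])[O:4][OH:6]>>COCC[S@:5](C)=[O:6].C[C:1]([OH:3])=[O:4]`.

The step drawn here, read from left to right, is an oxidation of a sulfide or thiophene at sulfur by a peracid.

S5 has no oxygen on it in the sulfide, and the oxygen it takes is O6, the end atom of the peroxide unit and the one bearing H6. The S5-O6 bond forms and the O6-O4 bond breaks, which severs the link between the two peroxide oxygens. H6 changes oxygen in the same step: the O6-H6 bond breaks and the H6-O3 bond forms. At C1 the two carbon-oxygen bonds swap roles: C1-O3 drops to a single bond and O4-C1 rises to a double bond. The methoxy oxygen, the chain and both methyl groups keep the bonds they have. The sulfoxide `COCC[S@:5](C)=[O:6]` has O6 on S5, drawn with a double bond and a defined configuration at sulfur; its partner `C[C:1](=[O:4])[OH:3]` is acetic acid, with O4 as the carbonyl oxygen and the former H6 on O3.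

Barriers from the separated molecules, in electronic energy, in the gas phase, on geometries optimised at B3LYP-D3(BJ)/def2-SVP. At B3LYP-D3(BJ)/def2-SVP this step's barrier is 4.7 kcal/mol, at B3LYP-D3(BJ)/def2-TZVP 5.0 kcal/mol: a move by +0.3 kcal/mol. Of its class 69 steps are computed alike: for them that move has a median of +0.6 kcal/mol, and eight of ten lie between -0.5 kcal/mol and +2.1 kcal/mol: this step lies inside that span. Add the class's median to a barrier at B3LYP-D3(BJ)/def2-SVP: in eight of ten or more of these steps the sum lay within 1.5 kcal/mol of the barrier at B3LYP-D3(BJ)/def2-TZVP; on a next step of the class allow for as much. This step's own sum, 5.3 kcal/mol, misses its barrier at B3LYP-D3(BJ)/def2-TZVP by 0.3 kcal/mol: within the allowance; without the median added the miss is 0.3 kcal/mol; this step is one of the 69 steps counted.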